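Bonds to make, bonds to break: which ones does `CC1(C#N)CC[C:5](=[O+:4][O-:8])[CH2:6]C1>>C[C@@]1(C#N)CC[C:5]([O:4][OH:8])=[CH:6]C1` ask of you? As drawn, from left to right, this step is a 1,4-shift of a hydrogen from the syn alkyl group of a carbonyl oxide to its end oxygen. You need one new bond, H6-O8, and you lose one, H6-C6. What are you looking at on the left? A cyclohexane ring with a methyl group and a cyano group on one ring carbon; C5 is the ring carbon three bonds from it in either direction. C5 carries a double bond to O4, O4 carries the formal positive charge and a single bond to O8, and O8, the end oxygen, carries the formal negative charge. Which hydrogen is H6? It stands on C6, a ring methylene next to C5, and C6 bears a second hydrogen. And on the right? You have a cyclohexene hydroperoxide: C6-C5 rises to a double bond in the ring, C5-O4 drops to a single bond, and the two formal charges are gone. C5 now bears the hydroperoxy group through O4, O8 bears the former H6, and C6 bears one hydrogen. In this class one molecule passes through the saddle point; its barriers here are measured from the reactant at its lowest located minimum, at B3LYP-D3(BJ)/def2-SVP, gas phase, on that level's own geometries and harmonic frequencies. To the electronic barrier is added the change in zero-point energy, the energy that a molecule's vibrations keep even at absolute zero. This step's barrier: 15.1 kcal/mol in electronic energy, 12.4 kcal/mol with zero-point energy; the correction is -2.7 kcal/mol. 63 steps counted for the class: a median correction of -2.7 kcal/mol, four in five between -3.1 kcal/mol and -2.4 kcal/mol; this step's correction lies inside that range. Taking 2.7 kcal/mol off the electronic barrier of each of these steps gave the one with zero-point energy to within 0.4 kcal/mol in at least four cases in five: the margin to keep. For this step the median correction gives 12.4 kcal/mol, the computed barrier 12.4 kcal/mol: a gap of 0.0 kcal/mol, inside the margin.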